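`C[C@@H:7]([OH:1])[C@@H:8](N)[CH:2]=O`

Start with what you can read off the board: a hydroxyl oxygen, O1, and a methyl group on C7, an amino group on C8, and an aldehyde carbon, C2, joined to C8: `C[C@@H:7]([OH:1])[C@@H:8](N)[CH:2]=O>>C/[CH:7]=[CH:8]/N.O=[CH:2][OH:1]`. The bonds that change in this step: a carbon-oxygen bond forms, a carbon-carbon bond breaks, a carbon-oxygen bond breaks and a carbon-carbon single bond becomes a double bond; the members of its class, steps that start from one molecule, drawn from two public data sets and recomputed here, share this pattern. Membership goes by the changing bonds and by which of them share an atom, not by what else the molecule bears; the largest member has 10 non-hydrogen atoms. What is the starting molecule? It is a chain of four carbons: the methyl carbon, C7, C8 and C2. C7 bears O1 with its hydrogen, the methyl group and one hydrogen of its own. C8 bears the amino group and one hydrogen, and it is bonded to C7 and to C2. C2 carries its doubly bonded oxygen and its hydrogen. Which bonds change? The C7-O1 bond breaks, and the C8-C2 bond breaks. A new C2-O1 bond joins the hydroxyl oxygen to the aldehyde carbon, and C7-C8 rises to a double bond. Where do the reacting atoms stand at the saddle point? C7, C8, C2 and O1 form a ring of four atoms. What comes out? You get two molecules. One is `C/[CH:7]=[CH:8]/N`, whose new double bond bears the methyl group on C7 and the amino group on C8, drawn trans. The other is formic acid, `O=[CH:2][OH:1]`, in which C2 now bears O1 as a hydroxyl group. B3LYP-D3(BJ)/def2-SVP, gas phase, for energies, geometries and harmonic frequencies alike; in this class one molecule passes through the saddle point, and both barriers count from the minimum at the reactant end of the path. The energy that vibrations keep at absolute zero, the zero-point energy, differs between starting point and saddle point: that difference is added to the electronic barrier. This step's barrier: 54.5 kcal/mol in electronic energy, 52.6 kcal/mol with zero-point energy; the correction is -1.9 kcal/mol. Among 325 steps of this class the correction runs from -4.3 kcal/mol to -2.0 kcal/mol in four cases of five, with -3.1 kcal/mol as its median; the step told here lies over that range. For a further step of the class: its electronic barrier less 3.1 kcal/mol, margin 1.2 kcal/mol: enough in at least four of five counted steps. 54.5 kcal/mol less 3.1 kcal/mol leaves 51.4 kcal/mol; computed: 52.6 kcal/mol; the gap, 1.2 kcal/mol, lies inside the margin; the margin is the longer of that range's two sides from the median, so a step beyond the end nearer the median can still lie inside it.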